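A: How high is the barrier for this step?

B: Let us read the drawing before any figure. `[Rh+2:5]<-1<-2<-3<-4([O:6]C(=[O:2])C(C)(C)C)(<-[c]5(C)[c-]1([c]2([c]3(C)[c]45C)C)C)<-[n:3]1ccccc1-c1[cH:1]c(OS(c2ccc(cc2)F)(=O)=O)n[nH]1>>[Rh+2:5]<-1<-2<-3<-45(<-[O:6]=C([OH:2])C(C)(C)C)(<-[c]6(C)[c]1(C)[c-]2([c]3([c]64C)C)C)<-[n:3]1c(cccc1)-c1[nH]nc(OS(c2ccc(cc2)F)(=O)=O)[c:1]15`

A: What happens there, in a line?

B: The change drawn is a metalation of an aromatic carbon by rhodium, with the proton passed to a bound carboxylate.

A: Where do the geometries come from?

B: A neural network potential named OrbMol v2 provided both energies and geometries.

A: What sits on the metal?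

B: In the starting complex Rh5 bears pentamethylcyclopentadienyl and pivalate. The pivalate holds Rh5 through O6, and O2 is its other oxygen. N3, the pyridine nitrogen, holds Rh5 as well. That pyridine carries a pyrazole on the carbon beside N3. C1 is the pyrazole ring carbon that carries H1, between the carbon joined to pyridine and the carbon bearing the fluorophenyl sulfonate ester.

A: Which atoms move?

B: As drawn, Rh5-C1 and H1-O2 form, and C1-H1 breaks. The new bond at C1 closes a ring through Rh5, N3 and the carbons that join pyridine to pyrazole. The pivalate ends as pivalic acid, still on Rh5 through O6.

A: Does the drawing say where C1 stands relative to the metal at the start?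

B: At the start C1 is within reach of Rh5, a contact that is not drawn.

A: Is there a counterion in the model?

B: The complex carries one positive charge overall, and the counterion was left out.

A: How does the shape run across the three points?

B: Start with the hydrogen in transit. C1-H1 is 1.08 Å before the step and 1.32 Å at the saddle. At the saddle point H1-O2 is 1.29 Å, after the step 0.98 Å. At the saddle point the angle C1-H1-O2 comes to 170°. Now the metal. At the saddle point Rh5-C1 stands at 2.20 Å; it is 2.44 Å before the step and 2.03 Å after the step. Rh5-O6 is 2.06 Å before the step, 2.10 Å at the saddle and 2.17 Å after the step. At the transition state Rh5-N3 stands at 2.14 Å; it is 2.14 Å before the step and 2.15 Å after the step. The angle N3-Rh5-C1 is 77° in the transition structure and 78° after the step. At the transition state the angle O6-Rh5-C1 comes to 97°.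

A: Which level stands behind the energies?

B: OrbMol v2 was fitted to ωB97M-V/def2-TZVPD; a small network taught at that level on like steps corrected the electronic energies.

A: And the barrier now?

B: Barriers count from the starting form, in gas-phase electronic energy. The step passes over a 7.1 kcal/mol barrier. The barrier comes from one starting conformer.

A: Does that count from the pivalate held by both oxygens?

B: The barrier is counted from the form with one free carboxylate arm, not from the chelate.

A: And the end of the step?

B: Counted from the start, the final form is 8.9 kcal/mol lower, and that leaves an activation barrier of 16.0 kcal/mol for the way back.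

A: What limits these figures?

B: Electronic energies include no zero-point energy, and a hydrogen moves in this step. This is one step of the cycle, from a complex taken as formed.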